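`C[C:4](=[O:8])[NH:7][CH2:1]O`

C1-O8 has to be made and C1-N7 has to be broken, and the labels on the drawn reaction mark both: `C[C:4](=[O:8])[NH:7][CH2:1]O>>[H]/[N:7]=[C:4](\C)[O:8][CH2:1]O`. The bonds that change in this step: a carbon-oxygen bond forms, a carbon-nitrogen bond breaks, a carbon-nitrogen single bond becomes a double bond and a carbon-oxygen double bond becomes a single bond; the members of its class, steps that start from one molecule, drawn from two public data sets and recomputed here, share this pattern. The sorting looks at the changing bonds and at which of them share an atom, at nothing beyond in the molecule; the members hold up to 10 non-hydrogen atoms.

The reactant is a small amide. C4 is its carbonyl carbon: it bears a methyl group, a double bond to O8 and a single bond to N7. N7 is the amide nitrogen, and it carries one hydrogen, C4 and C1. C1 is a methylene carbon standing between N7 and a hydroxyl group, making a hydroxymethyl group on the nitrogen. The carbonyl oxygen O8 has C4 as its one partner and no bond to C1 in the reactant. N7, C4 and O8 make a chain of three atoms; C1 is attached at the N7 end of this chain, and the step joins it to the O8 end. In the same step, C1-N7 breaks, C1-O8 forms, C4-N7 rises to a double bond and C4-O8 drops to a single bond. At the saddle point C1, N7, C4 and O8 form a ring of four atoms. The product is an imidate, and new in it are C1-O8 and the double bond C4-N7: C1 now bears O8 and the hydroxyl group, and N7 bears C4 and its hydrogen alone.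

In this class one molecule passes through the saddle point; level, geometries and harmonic frequencies: B3LYP-D3(BJ)/def2-SVP; an ideal gas, 298.15 K, 1 atm; barriers count from the minimum at the reactant end of the path. Zero-point energy, thermal enthalpy and entropy all change on the way up; the first two changes, and minus the temperature times the third, make the electronic barrier a free energy of activation. In electronic energy the barrier is 64.2 kcal/mol, in free energy 62.4 kcal/mol: this step's correction comes to -1.8 kcal/mol. In the 111 steps counted for this class the median correction is -2.3 kcal/mol, four in five from -3.1 kcal/mol to -1.1 kcal/mol; this step's correction lies inside that range. With 2.3 kcal/mol taken off, the electronic barrier met the barrier in free energy within 1.2 kcal/mol in at least four of five counted steps; the same serves for a further step of the class. Here: 64.2 kcal/mol less 2.3 kcal/mol leaves 61.9 kcal/mol, against 62.4 kcal/mol computed: 0.5 kcal/mol apart, inside the margin.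

How often such an estimate holds was counted on some computed cases of the class; for further cases it may hold less often.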